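Which groups sit on the reacting atoms of `O=[N+]([O-])c1ccc([N:2]=[N+:1]=[N-:8])cc1.C[C:4]#[CH:3]>>C[c:4]1[n:8][n:1][n:2](-c2ccc([N+](=O)[O-])cc2)[cH:3]1`? N2 bears a benzene ring with a nitro group at the para position. N1 stands in the middle of the azide, and N8 is its bare end. On the alkyne, C3 holds one hydrogen and C4 holds the methyl group. Two bonds form, N2-C3 and N8-C4. The product contains a five-membered ring that keeps the methyl group and the nitrophenyl group. The step drawn here, read from left to right, is a 1,3-dipolar cycloaddition of an azide to an alkyne.

What has to be known before any number is trusted? First, what the structures alone would lead one to expect. The forecaster reasoned that the linear azide and the linear alkyne must bend into a ring-like geometry and pay for that in distortion energy. It reasoned that the nitro group would lower the azide's orbitals and that the methyl group would raise the alkyne's. The forecaster expected these two effects to help a little. For the overall change the forecaster argued that two pi bonds give way to two sigma bonds and that the azide sheds its high-energy character. A strong release of energy should result.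

Now the test, and its terms have to be fixed in advance. The setting, unless another is named: electronic energy, ωB97M-V/def2-TZVP//B3LYP-D3(BJ)/def2-SVP, the gas phase, with a barrier measured from the complex of the two partners. On that footing the calculation finds a 24.1 kcal/mol barrier above the complex of the two partners, in electronic energy at ωB97M-V/def2-TZVP//B3LYP-D3(BJ)/def2-SVP in the gas phase. The blind forecast of 24.0 kcal/mol for the barrier in electronic energy above the complex of the two partners at ωB97M-V/def2-TZVP//B3LYP-D3(BJ)/def2-SVP in the gas phase proved 0.1 kcal/mol too low, which counts as a hit.

But is that bare number the one to quote? Adding the zero-point energy gives a 24.2 kcal/mol barrier above the complex of the two partners, in electronic energy with zero-point energy at ωB97M-V/def2-TZVP//B3LYP-D3(BJ)/def2-SVP in the gas phase. Next in line stands a 23.3 kcal/mol barrier above the complex of the two partners, in enthalpy at ωB97M-V/def2-TZVP//B3LYP-D3(BJ)/def2-SVP in the gas phase. The free energy of activation is the difference in Gibbs free energy between the saddle point and the starting minimum, the quantity that enters a rate constant. For that quantity the calculation has a 26.1 kcal/mol barrier above the complex of the two partners, in free energy (harmonic, 1 atm) at ωB97M-V/def2-TZVP//B3LYP-D3(BJ)/def2-SVP in the gas phase. Another treatment of the low modes yields a 25.5 kcal/mol barrier above the complex of the two partners, in free energy (low modes after Grimme, 1 atm) at ωB97M-V/def2-TZVP//B3LYP-D3(BJ)/def2-SVP in the gas phase. And what does the standard state do? The harmonic treatment then gives a 26.1 kcal/mol barrier above the complex of the two partners, in free energy (harmonic, 1 M) at ωB97M-V/def2-TZVP//B3LYP-D3(BJ)/def2-SVP in the gas phase, and the low-mode treatment gives a 25.5 kcal/mol barrier above the complex of the two partners, in free energy (low modes after Grimme, 1 M) at ωB97M-V/def2-TZVP//B3LYP-D3(BJ)/def2-SVP in the gas phase.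

How far does the answer depend on the method? On the geometries optimised at B3LYP-D3(BJ)/def2-SVP, the saddle point's and those of the minima on both sides, the barrier in electronic energy above the complex of the two partners in the gas phase comes to 19.4 kcal/mol at B3LYP-D3(BJ)/def2-SVP, 25.1 kcal/mol at M06-2X/6-311+G(d,p), 26.5 kcal/mol at M06-2X/def2-TZVP, 25.6 kcal/mol at ωB97X-D/def2-TZVP and 24.1 kcal/mol at ωB97M-V/def2-TZVP. Each of the other levels can be set against the one that made the geometries. In electronic energy in the gas phase, the change from B3LYP-D3(BJ)/def2-SVP to M06-2X/6-311+G(d,p)//B3LYP-D3(BJ)/def2-SVP raises the barrier, counted from the complex of the two partners, by 5.7 kcal/mol. In electronic energy in the gas phase, the change from B3LYP-D3(BJ)/def2-SVP to M06-2X/def2-TZVP//B3LYP-D3(BJ)/def2-SVP raises the barrier, counted from the complex of the two partners, by 7.1 kcal/mol. In electronic energy in the gas phase, the change from B3LYP-D3(BJ)/def2-SVP to ωB97X-D/def2-TZVP//B3LYP-D3(BJ)/def2-SVP raises the barrier, counted from the complex of the two partners, by 6.2 kcal/mol.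

Where does the step lead? The step has a reaction energy of -66.3 kcal/mol between the minima at the two ends of the path, in electronic energy at ωB97M-V/def2-TZVP//B3LYP-D3(BJ)/def2-SVP in the gas phase. The blind forecast of -60.0 kcal/mol for the reaction energy in electronic energy between the minima at the two ends of the path at ωB97M-V/def2-TZVP//B3LYP-D3(BJ)/def2-SVP in the gas phase proved 6.3 kcal/mol too high. The geometry's own level supplies a reaction energy of -64.3 kcal/mol between the minima at the two ends of the path, in electronic energy at B3LYP-D3(BJ)/def2-SVP in the gas phase.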